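`C[C:6](=[O:8])[C:4](c1ccccn1)=[C:1]=[O:2].C1C[C:9](=[O:3])C1>>C[C:6]1=[C:4](c2ccccn2)[C:1](=[O:2])[O:3][C:9]2(CCC2)[O:8]1`

`C[C:6](=[O:8])[C:4](c1ncco1)=[C:1]=[O:2].C1C[C:9](=[O:3])C1>>C[C:6]1=[C:4](c2ncco2)[C:1](=[O:2])[O:3][C:9]2(CCC2)[O:8]1`

Read from left to right, both reactions drawn here are of one class: each is a [4+2] cycloaddition of an alpha-oxoketene with a carbonyl compound to a 1,3-dioxin-4-one.

Same in both, the 2-pyridyl member and the oxazol-2-yl member: the partner is cyclobutanone, a ketone in a four-membered ring. Its carbonyl carbon is C9 and its carbonyl oxygen O3. The other molecule is a ketene that carries an acetyl group. Reading along it: C1 is the ketene carbon and bears O2, C1 is double-bonded to C4, C4 is joined to C6, and C6 bears a methyl group and is double-bonded to O8. O8, C6, C4 and C1 are the four atoms that add across the carbonyl of cyclobutanone. Two bonds form: O8-C9 and C1-O3. None breaks as drawn. C6-C4 rises to a double bond, while O8-C6, C4-C1 and C9-O3 each drop to a single bond.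

The one group that is changed sits on C4. In the 2-pyridyl member it is a six-membered ring with one nitrogen; in the oxazol-2-yl member it is a five-membered ring with one nitrogen and one oxygen. Each is attached through a ring carbon. C4 forms no new bond itself, but it is next to C1, which does.

Each product has a new six-membered ring. Going round it: C6, C4, C1, O3, C9, O8. C9 is a spiro centre, shared with the cyclobutane ring.

Both levels use one set of geometries, optimised at B3LYP-D3(BJ)/def2-SVP; the zero of both barriers is the separated molecules; the barriers are given in electronic energy, in the gas phase; which barrier is the lower is said only for gaps over 1.0 kcal/mol.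

At M06-2X/def2-TZVP one finds a barrier of 8.1 kcal/mol for the 2-pyridyl member and of 4.8 kcal/mol for the oxazol-2-yl member; the oxazol-2-yl member's is the lower by 3.3 kcal/mol.

The 2-pyridyl member's barrier stands at 6.9 kcal/mol and the oxazol-2-yl member's at 3.8 kcal/mol at ωB97M-V/def2-TZVP; between the two lies a gap of 3.1 kcal/mol, the oxazol-2-yl member being the lower.

From M06-2X/def2-TZVP to ωB97M-V/def2-TZVP the 2-pyridyl member's barrier moves by -1.2 kcal/mol and the oxazol-2-yl member's by -1.0 kcal/mol; with its sign, as the oxazol-2-yl member's barrier less the 2-pyridyl member's, the gap reads -3.3 kcal/mol and then -3.1 kcal/mol: a move of 0.2 kcal/mol.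

Across 628 counted pairs of 377 reactions in this class, a single barrier moves by a median of 1.3 kcal/mol, the gap of a pair by a median of 0.3 kcal/mol, signs left aside; eight of ten gaps stay within 0.6 kcal/mol; 302 of the pairs have a gap that is called at M06-2X/def2-TZVP: at ωB97M-V/def2-TZVP the order is kept in 245 of these, turned round in none and too close to call in 57; this pair is one of those counted.

When a further pair of the class is taken up, take the gap at M06-2X/def2-TZVP as the estimate of the gap at ωB97M-V/def2-TZVP, usually to within 0.6 kcal/mol; a single barrier is another matter: its median move, 1.3 kcal/mol, is at least twice the gap's, 0.3 kcal/mol; these numbers leave aside how near either level comes to the truth.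

With 0.2 kcal/mol, the move of this pair's gap lies within the allowance of 0.6 kcal/mol; the pair's order holds: the oxazol-2-yl member has the lower barrier at M06-2X/def2-TZVP and at ωB97M-V/def2-TZVP.

How often such an estimate holds was counted on some computed cases of the class; for further cases it may hold less often.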